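What did the forecaster have in front of it? The two drawn reactants, the drawn product, the bonds that change, and the method by which the answer would be obtained. It had no energy, no distance and no bond order from any calculation.

The structures come before any guess. Partner A is `N#C[C:4]1=[CH:9]CC[CH:2]=[CH:3]1`, which bears C2, C3, C4 and C9, and partner B is `[CH2:8]=[O:7]`, which bears O7 and C8. In partner A the four labelled carbons lie in a row inside a six-membered ring, and the cyano group stands on C4. The product is `N#C[C:4]1=[CH:3][C@@H:2]2CC[C@H:9]1[O:7][CH2:8]2`. Reading reactants against product, C2-C8 forms and C9-O7 forms. C2-C3 drops to a single bond, C4-C9 drops to a single bond, C3-C4 rises to a double bond, and C8-O7 drops to a single bond. The oxygen and its methylene carbon end up as a bridge across the old ring.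

How high would the barrier be? The forecaster reasoned that the ring already keeps the four carbons in the shape needed for the addition, so that no price would be paid for turning them into place. The forecaster judged partner B to be small and open to approach but only weakly activated. It thought that the cyano group on C4 would pull electron density out of partner A, and that the flow of electrons toward the carbonyl partner would be blunted. From these two effects the forecaster expected the barrier to be pushed upward.

How long would the two new bonds be at the saddle point? The forecaster expected them to be unequal. It reasoned that the carbonyl carbon would be drawn toward the end of the four-carbon row remote from the cyano group, so that the carbon-carbon contact should be the shorter one. The oxygen was thought to cling to its lone-pair character until the ring is almost closed, so the forecaster expected the carbon-oxygen contact to be the longer one.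

Where on the path would the saddle point lie? The forecaster reasoned that both distances should be short of separation and yet long against finished bonds. It also assumed a moderately exothermic ring closure, and from both it expected a central transition state.

Now the geometry from the calculation. As to the course of the reaction, the path runs in one stage. For the carbon-carbon contact the optimised saddle point has C2-C8 measuring 2.08 Å at the transition state, against C2-C8 measuring 1.55 Å at the product end of the path. The blind forecast of 2.05 Å for C2-C8 at the transition state was 0.03 Å too short, which counts as a hit.

The carbon-oxygen contact is the next question. Here the same structure shows C9-O7 measuring 2.02 Å, and the finished bond has C9-O7 measuring 1.43 Å at the product end of the path. The blind forecast of 2.25 Å for C9-O7 at the transition state was 0.23 Å too long. The guess that the carbon-carbon contact would be the shorter of the two did not hold, since at the saddle point it is slightly the longer one.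

What does the climb cost? A convention is needed for the energies: the level is ωB97M-V/def2-TZVP//B3LYP-D3(BJ)/def2-SVP in the gas phase and the energies are given in enthalpy, unless something else is named; a barrier is counted from the separated molecules. Bending the ring-bearing molecule into its shape at the saddle point takes an electronic distortion energy of partner A of 24.8 kcal/mol at B3LYP-D3(BJ)/def2-SVP in the gas phase. The carbonyl partner needs an electronic distortion energy of partner B of 9.8 kcal/mol at B3LYP-D3(BJ)/def2-SVP in the gas phase. Set against these stands an electronic interaction energy of -19.5 kcal/mol between the two distorted partners at the transition state at B3LYP-D3(BJ)/def2-SVP in the gas phase. The resulting climb at the level of the geometry is a barrier of 15.0 kcal/mol in electronic energy above the separated molecules at B3LYP-D3(BJ)/def2-SVP in the gas phase. With the refined energies the calculation arrives at a barrier of 21.8 kcal/mol in enthalpy above the separated molecules at ωB97M-V/def2-TZVP//B3LYP-D3(BJ)/def2-SVP in the gas phase. On that figure, the blind forecast of 26.0 kcal/mol for the barrier in enthalpy above the separated molecules at ωB97M-V/def2-TZVP//B3LYP-D3(BJ)/def2-SVP in the gas phase was 4.2 kcal/mol too high.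

The other side of the path can be stated as well. The ring closure comes with a reaction energy of -20.6 kcal/mol in enthalpy between the separate, relaxed molecules of the two sides at ωB97M-V/def2-TZVP//B3LYP-D3(BJ)/def2-SVP in the gas phase.

How far have the bonds come at the saddle point? One definition beforehand: by bond order is meant the Wiberg bond order in the IAO basis, by charge the IAO charge, at B3LYP-D3(BJ)/def2-SVP. In these terms C2-C8 has covered 44% of the way to its product bond order at the transition state, and C9-O7 has covered 36% of the way to its product bond order. On average the two forming bonds stand at 40% of their change in bond order. For the position on the path, the blind forecast that the transition state would be central holds: this is a central transition state.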